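The forecaster could see the drawn structures and the bonds that change. It could see no number from the calculation. The structures are these: `O(C(c1[cH:4][cH:6][c:5](cc1-c1ccccc1)NCc1cncn1Cc1cccc(-c2ccccc2)c1)=O)C.[CH3:1]>>c1ccccc1C1=C[C:5]([C@H:6]([CH3:1])[CH:4]=C1C(=O)OC)NCc1cncn1Cc1cccc(c1)-c1ccccc1`. The drawing shows an attack of a small carbon radical at a carbon of a six-membered aromatic ring. In the substrate, C6 carries a hydrogen and sits between C5, which bears the amino nitrogen, and C4. In the product, C6 bears the methyl carbon C1 through the new C6-C1 bond, and C6-C5 and C4-C6 are drawn as single bonds.

The forecaster judged that a strong new carbon-carbon bond would outweigh the loss of ring stabilisation. It reasoned from the electronic barrier of an unactivated arene. The forecaster thought the amino nitrogen and the phenyl group would spread the spin in the product. It reasoned that this spread would lower the barrier only slightly, since the transition state should be early. The forecaster expected polar effects to be small. It reasoned that joining two molecules into one would cost entropy on top of the electronic barrier. The forecaster expected the forming C6-C1 bond to be long at so early a transition state.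

Now to the energies: numbers mean gas-phase free energy (298 K and 1 atm, low modes treated after Grimme), counted from the isolated molecules. The origin of energies and coordinates is OrbMol v2 (a neural network potential). This step has a reaction energy of -6.1 kcal/mol between the isolated, relaxed molecules of the two sides. Its transition state gives a barrier that comes to 18.3 kcal/mol. The blind forecast of 15.5 kcal/mol for the barrier came out 2.8 kcal/mol too low. A single starting conformer underlies the barrier.

Next to ask about are the ring bonds around the carbon under attack. The ring shows C6-C5 measuring 1.40 Å at the reactant end and C4-C6 at 1.37 Å at the reactant end of the path. Next come C6-C5 at 1.42 Å at the transition state and C4-C6 at 1.40 Å at the transition state. Then come C6-C5 at 1.50 Å at the path's end and C4-C6 at 1.49 Å at the end of the path. The methyl carbon is bound to the ring with C6-C1 measuring 1.54 Å at the product end of the path. For the forming bond, the calculation shows a C6-C1 separation of 2.20 Å in the transition structure. The forecast of 2.30 Å for C6-C1 lay 0.10 Å too long. The potential imitates ωB97M-V/def2-TZVPD. A shift fitted to DFT on similar steps raised the energy of the separated reactants by four tenths of a kcal/mol.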